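In `C[C-:5]([N+:3](c1ccncc1)=[CH2:2])[CH:9]=[C:10](C)[CH3:7]>>C/[C:5]([N:3](c1ccncc1)[CH3:2])=[CH:9]/[C:10](C)=[CH2:7]`, a pyridine ring, bonded through the carbon opposite its ring nitrogen, sits on the positively charged N3, and N3 also carries the methylene carbon C2 by a double bond and the negatively charged C5 by a single bond. As drawn, from left to right, this step is a [1,6] shift of hydrogen from a methyl group, cis to the dipole on the far carbon of the vinyl group, to the methylene end of a vinyl azomethine ylide, giving an N-methyl-1-aminodiene. C5 bears a methyl group and the vinyl carbon C9, which has one hydrogen and is double-bonded to C10. C10 bears two methyl groups; one of them is C7, the carbon that holds the migrating hydrogen H7. H7-C7 breaks and H7-C2 forms. C7-C10 rises to a double bond, C10-C9 drops to a single bond, C9-C5 rises to a double bond, and N3-C2 drops to a single bond. The product is neutral: C2 is now a methyl group on the amine nitrogen N3, C7 is a terminal methylene on C10, and the double bonds C9-C5 and C7-C10 are joined through C10-C9 as a diene. Counted from the reactant at its lowest located minimum: electronic energies, gas phase, geometries from B3LYP-D3(BJ)/def2-SVP throughout. From B3LYP-D3(BJ)/def2-SVP to ωB97M-V/def2-TZVP this step's barrier goes from 4.9 kcal/mol to 7.8 kcal/mol: by +2.9 kcal/mol. The moves of 127 steps computed alike in its class have the median +2.3 kcal/mol; eight of ten moves range from +1.2 kcal/mol to +3.3 kcal/mol: this step lies inside that span. For a next step computed alike, put the ωB97M-V/def2-TZVP barrier at the B3LYP-D3(BJ)/def2-SVP barrier plus the class's median, allowance 1.1 kcal/mol: the sum lay that near in eight of ten or more of the steps counted. Before anything is added, this step's two barriers stand 2.9 kcal/mol apart; the median puts the sum at 7.2 kcal/mol, a distance of 0.6 kcal/mol: within the allowance. This step belongs to the 127 steps counted.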